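The bonds to make and break are read off `C[c:1]1[n:2][cH:5][cH:8][n:7][n:9]1.CO/[CH:10]=[CH:4]/C=O>>CO[C@@H:10]1[C@:1]2(C)[N:2]=[CH:5][C@@H:8]([N:7]=[N:9]2)[C@H:4]1C=O`: C1-C10 and C8-C4 form, and no atom leaves its partner. The step drawn here, read from left to right, is a Diels-Alder reaction of an azine with an alkene.

What are the two molecules on the left? The azine is a six-membered ring of three carbons and three nitrogens: C1 stands between N2 and N9, N9 is bonded to N7, and C5 and C8 are the neighbouring ring carbons on the far side. The alkene is a small open-chain aldehyde whose double bond is C10-C4.

What sits at the four reacting atoms? C1 carries a methyl group and C8 a hydrogen. C10 bears a methoxy group and a hydrogen, C4 a formyl group and a hydrogen, and the methoxy and formyl groups are drawn trans across C10-C4.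

What stands on the right? One bicyclic molecule, with C1 and C8 as its bridgeheads. Three two-atom bridges link them: N2 and C5, N9 and N7, C10 and C4.

Which drawn bonds change their order? N2-C5 and N9-N7 each rise to a double bond. C1-N2, C1-N9, N7-C8 and C5-C8 drop to single bonds, and so does C10-C4.

One set of geometries, optimised at B3LYP-D3(BJ)/def2-SVP, serves both levels; by reaction energy is meant the difference between the separate, relaxed molecules of the two sides; all energies are electronic energies in the gas phase. From B3LYP-D3(BJ)/def2-SVP to B3LYP-D3(BJ)/def2-TZVP this step's reaction energy goes from -0.8 kcal/mol to 5.5 kcal/mol; the shift is +6.3 kcal/mol; so the reaction energy changes sign with the level. In this class, with 586 steps counted, the median shift is +6.0 kcal/mol, with eight of ten between +5.1 kcal/mol and +7.5 kcal/mol; this step is among those counted and lies inside that span. On a further step of the class, the reaction energy at B3LYP-D3(BJ)/def2-TZVP is estimated as the one at B3LYP-D3(BJ)/def2-SVP plus 6.0 kcal/mol; 1.5 kcal/mol is the margin, as far as that span reaches from the median; what the margin covers is the shift's spread among the counted steps, not the error of either level. This step by the rule: -0.8 kcal/mol plus 6.0 kcal/mol comes to 5.2 kcal/mol; the calculation at B3LYP-D3(BJ)/def2-TZVP has 5.5 kcal/mol, 0.3 kcal/mol away, inside the margin. With the geometries unchanged, a better level, ωB97M-V/def2-TZVP, gives this step a reaction energy of -6.3 kcal/mol. In electronic energy the step is therefore downhill, not uphill.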